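We begin at the reactant end of the path, with both partners on the board as drawn: `[CH:5]#[N+:9][CH2-:6].CN(C)C(=O)C[C:2]#[CH:3]>>CN(C)C(=O)C[C:2]1=[CH:3][CH:5]=[N:9][CH2:6]1`. As drawn, from left to right, this step is a 1,3-dipolar cycloaddition of a nitrile ylide to an alkyne.

Let us read the left side atom by atom. The nitrile ylide `[CH:5]#[N+:9][CH2-:6]` is a chain of three heavy atoms: C5 carries one hydrogen and a triple bond to N9, N9 bears the positive formal charge, and C6 is a methylene end with the negative formal charge. The alkyne `CN(C)C(=O)C[C:2]#[CH:3]` ends in C3, which carries one hydrogen and a triple bond to C2. C2 in turn carries a methylene link to the carbonyl carbon of the dimethylamide group.

Now the right side. The product holds a five-membered ring. Two bonds form, C5-C3 and C6-C2, and these close the ring. C3-C2, a triple bond on the left, stands as a double bond on the right. C5 keeps N9 as a neighbour, now through a double bond, and the side chain with the dimethylamide group stays on C2 as drawn.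

The drawing leaves open where the transition state lies, how high it stands, and how the changes in C5-C3 and C6-C2 relate in time. To walk the path we fix our terms. Unless something else is named, an energy here is an electronic energy at B3LYP-D3(BJ)/def2-SVP in the gas phase and a barrier is counted from the complex of the two partners. Bond orders are Wiberg bond orders in the IAO basis.

We keep our eyes on C5-C3 and C6-C2. The point at 1% of the stretch of the path in which the bonds change has an electronic energy at B3LYP-D3(BJ)/def2-SVP in the gas phase of 6.5 kcal/mol above the complex of the two partners, with 2.70 Å for C5-C3 (bond order 0.07), 2.75 Å for C6-C2 (0.05).

Where does the transition state lie? The transition state is reached at 26% of the stretch of the path in which the bonds change. How high does the climb go? The calculation gives a barrier that comes to 11.2 kcal/mol in electronic energy above the complex of the two partners at B3LYP-D3(BJ)/def2-SVP in the gas phase. Beside it stands a barrier that comes to 12.5 kcal/mol in electronic energy above the complex of the two partners at ωB97M-V/def2-TZVP//B3LYP-D3(BJ)/def2-SVP in the gas phase.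

Which of C5-C3 and C6-C2 has come further at the transition state? C5-C3 and C6-C2 are about equally far along at the transition state. How far have the two forming bonds come on their way there? Early or late is judged here by the bond orders: on average the two forming bonds have come 21% of their way at the transition state (early under 40%, late over 60%), which makes it early; the place on the way, in per cent of the stretch, is a second measure.

The path runs in one stage. Do C6-C2 and C5-C3 change together or one after the other? Along the path C6-C2 and C5-C3 change together. Where along the stretch does each bond reach the midpoint of its change? C5-C3 has made half of its change by 50% of the stretch of the path in which the bonds change, and C6-C2 has made half of its change by 48% of that stretch.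

We stay with C5-C3 and C6-C2 on the far side of the saddle point. The point at 51% of the stretch of the path in which the bonds change has an electronic energy at B3LYP-D3(BJ)/def2-SVP in the gas phase of 1.0 kcal/mol below the complex of the two partners, with 2.14 Å for C5-C3 (bond order 0.58), 2.18 Å for C6-C2 (0.56).

From the point at 51% of that stretch the energy has 86.2 kcal/mol yet to fall to the minimum at the product end of the path. The step carries a reaction energy that comes to -87.2 kcal/mol in electronic energy between the minima at the two ends of the path at B3LYP-D3(BJ)/def2-SVP in the gas phase.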